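For four alkenes that add to one common reactant, how high is each barrier, and which quantity at the transition state goes along with it?

The common reactant is `CC(C)/C=[S+]/[O-]`, labelled `CC(C)/[CH:2]=[S+:6]/[O-:5]`. C2 bears an isopropyl group and one hydrogen and is double-bonded to S6. S6 carries O5, with S6 drawn with a plus sign and O5 with a minus sign. The alkene of the difluoromethyl member, `C[C:8](C(F)F)=[CH2:3]`, shows the frame that all four alkenes share: a methylene end C3 and a substituted end C8, with C8 bearing a methyl group and the group that varies. The step for that member is written `CC(C)/[CH:2]=[S+:6]/[O-:5].C[C:8](C(F)F)=[CH2:3]>>CC(C)[C@@H:2]1[S:6][O:5][CH2:3][C@:8]1(C)C(F)F`.

In every member two bonds form, C2-C8 and O5-C3. In the same step C2-S6 drops to a single bond and C8-C3 drops to a single bond. The reacting atoms form a ring of five atoms: C2, S6, O5, C3 and C8. In the product, here `CC(C)[C@@H:2]1[S:6][O:5][CH2:3][C@:8]1(C)C(F)F`, S6 stands between C2 and O5, C3 stands between O5 and C8, and C8 closes the ring onto C2. C2 keeps its isopropyl group and its hydrogen, and C8 keeps its methyl group and the varied group.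

The four members differ only in the group on C8. That carbon is one end of the forming C2-C8 bond. The varied group therefore sits directly on a reacting atom, beside the methyl group. The substituents on C2, S6, O5 and C3 stay the same in all four members.

The groups fall into two pairs as drawn. Two are fluorinated methyl groups: the difluoromethyl group of `[CH2:3]=[C:8](C)C(F)F` has two fluorines and one hydrogen on the carbon bound to C8, and the trifluoromethyl group of `[CH2:3]=[C:8](C)C(F)(F)F` has three fluorines there. Two are rings joined to C8 through a ring carbon. The cyclopropyl group of `C=C(C)C1CC1` is a three-membered carbon ring. The oxazol-2-yl group of `C=C(C)c1ncco1` is a five-membered ring holding nitrogen and oxygen, bound through the carbon between those two atoms.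

From these structures a ranking of the barriers could be attempted. The forecaster reasoned that C8 would pick up positive and partly radical-like character as the ring closed. It reasoned that groups able to delocalize that character would lower the barrier and that groups withdrawing electron density inductively would raise it. The forecaster judged that the cyclopropyl group would be the best stabilizer and would give the lowest barrier. The oxazol-2-yl group was expected to conjugate as well, but its nitrogen and oxygen should weaken that help and should put it second. The difluoromethyl group should withdraw through its two fluorines with no conjugation to offer, and the forecaster thought that it would come third. The trifluoromethyl group was expected to be the worst case, with the strongest withdrawal from C8 and the greatest size beside the forming C2-C8 bond. It should have the highest barrier.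

The energies come next. The level is ωB97M-V/def2-TZVP//B3LYP-D3(BJ)/def2-SVP in the gas phase and the energies are given in electronic energy, unless something else is named; a barrier is counted from the separated molecules. The blind forecast that the barriers would rise in the order the cyclopropyl member, the oxazol-2-yl member, the difluoromethyl member and the trifluoromethyl member does not hold: in rising order of the barrier in electronic energy above the separated molecules at ωB97M-V/def2-TZVP//B3LYP-D3(BJ)/def2-SVP in the gas phase: the oxazol-2-yl member, 18.4 kcal/mol; the trifluoromethyl member, 21.0 kcal/mol, and the difluoromethyl member, 21.9 kcal/mol, about the same; the cyclopropyl member, 23.3 kcal/mol. That leaves a range of 4.9 kcal/mol between the lowest and the highest value of the barrier in electronic energy above the separated molecules at ωB97M-V/def2-TZVP//B3LYP-D3(BJ)/def2-SVP in the gas phase in the series.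

What changes from member to member along with these barriers? One quantity at a time will answer that, beginning with the reaction energies. The addition to the difluoromethyl alkene comes out with a reaction energy of -32.6 kcal/mol in electronic energy between the separate, relaxed molecules of the two sides at ωB97M-V/def2-TZVP//B3LYP-D3(BJ)/def2-SVP in the gas phase for the difluoromethyl member. For the cyclopropyl alkene the calculation finds a reaction energy of -31.7 kcal/mol in electronic energy between the separate, relaxed molecules of the two sides at ωB97M-V/def2-TZVP//B3LYP-D3(BJ)/def2-SVP in the gas phase for the cyclopropyl member. The oxazol-2-yl alkene stands at a reaction energy of -30.8 kcal/mol in electronic energy between the separate, relaxed molecules of the two sides at ωB97M-V/def2-TZVP//B3LYP-D3(BJ)/def2-SVP in the gas phase for the oxazol-2-yl member. The trifluoromethyl alkene comes with a reaction energy of -30.8 kcal/mol in electronic energy between the separate, relaxed molecules of the two sides at ωB97M-V/def2-TZVP//B3LYP-D3(BJ)/def2-SVP in the gas phase for the trifluoromethyl member.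

Then the state of the bonds at the saddle point. By bond order is meant the Wiberg bond order in the IAO basis, by charge the IAO charge, at B3LYP-D3(BJ)/def2-SVP. The transition state is early in all four members. The two forming bonds have made 38% of their change in bond order on average at the transition state of the cyclopropyl member, and the two forming bonds have made 38% of their change in bond order on average at the transition state of the difluoromethyl member. For the other two alkenes, the two forming bonds have made 39% of their change in bond order on average at the transition state of the oxazol-2-yl member, and the two forming bonds have made 39% of their change in bond order on average at the transition state of the trifluoromethyl member.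

How do the two forming bonds stand against each other within one member? At the transition state of the cyclopropyl member, O5-C3 and C2-C8 are about equally far along. Likewise, O5-C3 and C2-C8 are about equally far along at the transition state of the difluoromethyl member. A further measure of evenness is the synchronicity. The optimised structures have a synchronicity of 0.99 at the transition state of the cyclopropyl member and a synchronicity of 0.94 at the transition state of the difluoromethyl member. Beside them stand a synchronicity of 0.91 at the transition state of the trifluoromethyl member and a synchronicity of 0.80 at the transition state of the oxazol-2-yl member.

Next, the charges, beginning at the carbon that carries the varied group. In rising order of the charge on C8 at the transition state: the trifluoromethyl member, -0.10 e; the difluoromethyl member, -0.07 e, and the oxazol-2-yl member, -0.06 e, about the same; the cyclopropyl member, -0.01 e. At the oxygen of the new ring the calculation has a charge of -0.69 e on O5 at the transition state of the cyclopropyl member and a charge of -0.68 e on O5 at the transition state of the difluoromethyl member. The remaining two are a charge of -0.67 e on O5 at the transition state of the trifluoromethyl member and a charge of -0.65 e on O5 at the transition state of the oxazol-2-yl member. The methylene end shows a charge of -0.19 e on C3 at the transition state of the cyclopropyl member and a charge of -0.17 e on C3 at the transition state of the difluoromethyl member. With the other two alkenes it shows a charge of -0.16 e on C3 at the transition state of the trifluoromethyl member and a charge of -0.15 e on C3 at the transition state of the oxazol-2-yl member.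

The final quantity is a distance. How long is the forming C2-C8 bond in each saddle point? In rising order of the length of C2-C8 at the transition state: the cyclopropyl member, 2.26 Å; the difluoromethyl member, 2.31 Å, and the trifluoromethyl member, 2.33 Å, about the same; the oxazol-2-yl member, 2.38 Å. Does this distance go along with the barrier?

Among the four members, in every pair that differs in both, the lower barrier in electronic energy above the separated molecules at ωB97M-V/def2-TZVP//B3LYP-D3(BJ)/def2-SVP in the gas phase goes with the longer C2-C8 distance at the transition state.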